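`CO[C:7]1=[C:5](C)[C@@H:1]2[O:2][C:10](=O)[C@@:11]1(F)[CH:4]=[CH:9]2`

Fluorine sits on C11 and a methoxy group on its neighbour C7, a methyl group sits on C5, and the ring oxygen O2 sits on C1, in the bicyclic reactant of `CO[C:7]1=[C:5](C)[C@@H:1]2[O:2][C:10](=O)[C@@:11]1(F)[CH:4]=[CH:9]2>>O=[C:10]=[O:2].CO[c:7]1[c:11](F)[cH:4][cH:9][cH:1][c:5]1C`. As drawn, from left to right, this step is a retro-Diels-Alder loss of carbon dioxide from the bicyclic adduct of a 2-pyrone and an alkyne. The carbocycle of the reactant is six-membered, and a two-atom bridge spans it. The bridge consists of the carbonyl carbon C10 and O2. Two bonds break, C11-C10 and C1-O2. O2 and C10 leave as carbon dioxide, and the carbocycle becomes a benzene ring.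

From these structures the forecaster reasoned that no intermediate was plausible between the bicycle and the two products, and it expected the path to run in one stage. The forecaster argued that the large driving force from the new benzene ring and carbon dioxide would put the transition state early. The forecaster judged C11-C10 the weaker bond of the two and expected conjugation with the methoxy-bearing C7 to help its stretching. The forecaster mistakenly thought that C1-O2 should hold more tightly through lone-pair donation from the oxygen into the carbonyl (which strengthens O2-C10 instead), so C11-C10 was expected to lengthen first. The forecaster reasoned that both bonds would have to stretch against a rigid cage, but it expected the new benzene ring and the donor substituents to lower the barrier.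

Energies are given in electronic energy at B3LYP-D3(BJ)/def2-SVP in the gas phase, unless something else is named, and a barrier is counted from the minimum at the reactant end of the path. The charges are IAO charges and the bond orders are of Wiberg's kind, in the IAO basis. Where does the transition state lie? The transition state comes at 32% of the stretch of the path in which the bonds change. The bonds to read there are C11-C10 and C1-O2. 32% into the stretch of the path in which the bonds change, the electronic energy at B3LYP-D3(BJ)/def2-SVP in the gas phase stands at 11.6 kcal/mol above the minimum at the reactant end of the path; C11-C10 is 1.70 Å long (bond order 0.69), C1-O2 is 1.92 Å long (0.46). The blind forecast that the transition state would be early holds: the two breaking bonds have made 35% of their change in bond order at the transition state, on average: by that measure (under 40% early, over 60% late) it is early; where it lies on the way, in per cent of the stretch, is another measure.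

The climb to the transition state comes to a 17.1 kcal/mol barrier in electronic energy above the minimum at the reactant end of the path at ωB97M-V/def2-TZVP//B3LYP-D3(BJ)/def2-SVP in the gas phase. The path itself has an 11.6 kcal/mol barrier in electronic energy above the minimum at the reactant end of the path at B3LYP-D3(BJ)/def2-SVP in the gas phase. The blind forecast of 27.0 kcal/mol for the barrier in electronic energy above the minimum at the reactant end of the path at B3LYP-D3(BJ)/def2-SVP in the gas phase was 15.4 kcal/mol too high.

Do the two breaking bonds change together or one after the other? The blind forecast that C11-C10 would change before C1-O2 along the path does not hold: along the path C1-O2 changes before C11-C10. C1-O2 reaches half of its change at 33% of the stretch of the path in which the bonds change, and C11-C10 reaches half of its change at 54% of that stretch. As for the form of the path, the blind forecast that the path would run in one stage holds: along the path the bonds change in one stage.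

Then C11-C10 and C1-O2 come up once more. 97% into the stretch of the path in which the bonds change, the electronic energy at B3LYP-D3(BJ)/def2-SVP in the gas phase stands at 27.8 kcal/mol below the minimum at the reactant end of the path; C11-C10 is 2.35 Å long (bond order 0.08), C1-O2 is 2.42 Å long (0.02). The point at 97% of that stretch is not the path's end: its energy stands 27.8 kcal/mol above the minimum at the product end of the path. The whole step has a -55.6 kcal/mol reaction energy in electronic energy between the minima at the two ends of the path at B3LYP-D3(BJ)/def2-SVP in the gas phase.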